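Notes to self on one small ring opened two ways. Look at the drawing first: `COC(=O)c1ccc([C:7]2=[CH:1][C:9](=O)[C@H:2]2C)cc1` is a ring of four carbons. C7 bears the aryl group, a benzene ring with the methyl ester para to it. C1 sits next to C7 and bears one hydrogen, and the ring double bond is C1-C7. C9 is the carbonyl carbon of the ring. C2 is the saturated ring carbon, bonded to both C9 and C7, and it bears the methyl group and one hydrogen.

Which bond goes? Both drawings answer C9-C2. The E-alkene path is drawn as `COC(=O)c1ccc([C:7]2=[CH:1][C:9](=O)[C@H:2]2C)cc1>>COC(=O)c1ccc(/[C:7]([CH:1]=[C:9]=O)=[CH:2]/C)cc1`, and the Z-alkene path as `COC(=O)c1ccc([C:7]2=[CH:1][C:9](=O)[C@@H:2]2C)cc1>>COC(=O)c1ccc(/[C:7]([CH:1]=[C:9]=O)=[CH:2]\C)cc1`. The two reactants as drawn are mirror images, and either enantiomer can take either path. C1-C7 drops to a single bond. C9-C1 rises to a double bond, and C7-C2 rises to a double bond. The bond changes are the same on both paths, and the names E-alkene and Z-alkene tell them apart. In the E-alkene product the methyl group is cis to C1. In the Z-alkene product it is cis to the aryl group.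

The forecaster pictured the methyl group turning inward on the E-alkene path and outward on the Z-alkene path. It reasoned that a mild donor such as methyl should rotate outward. An inward methyl would press its filled carbon-hydrogen orbitals against the developing pi system at the ketene end. The forecaster argued that outward rotation would let the breaking sigma bond mix with the low-lying carbonyl orbitals. That outward turn should also bring the methyl toward the aryl group, and the forecaster thought that this interaction would be only partly developed at the transition state. The forecaster judged that the Z-alkene transition state would lie below the E-alkene one, and it guessed a size for the gap.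

Energies are given in electronic energy at ωB97M-V/def2-TZVP//B3LYP-D3(BJ)/def2-SVP in the gas phase, unless something else is named, and a barrier is counted from the reactant at its lowest located minimum. Now the two barriers. The blind forecast that the Z-alkene path would have the lower barrier holds: the barrier in electronic energy above the reactant at its lowest located minimum at ωB97M-V/def2-TZVP//B3LYP-D3(BJ)/def2-SVP in the gas phase on the E-alkene path, 31.4 kcal/mol, is higher than that on the Z-alkene path, 28.0 kcal/mol. The blind forecast of 2.5 kcal/mol for the gap by which the Z-alkene path would lie below the other, both barriers taken in electronic energy above the reactant at its lowest located minimum at ωB97M-V/def2-TZVP//B3LYP-D3(BJ)/def2-SVP in the gas phase, came out 0.9 kcal/mol too small, which counts as a hit.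

Side by side in the calculation, the barrier in electronic energy above the reactant at its lowest located minimum at ωB97M-V/def2-TZVP//B3LYP-D3(BJ)/def2-SVP in the gas phase of the E-alkene path lies 3.4 kcal/mol above that of the Z-alkene path, and the Z-alkene path is favoured over the E-alkene path, of the paths computed.

With the barriers down, on to the saddle points themselves. For later me: by bond order is meant the Wiberg bond order in the IAO basis, by charge the IAO charge, at B3LYP-D3(BJ)/def2-SVP. How far along each path does the saddle point stand? The transition state is central in both paths. And the two carbons of the breaking bond, C9 and C2? The two paths are about the same in the charge on C9 and the charge on C2, all at the transition state.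

Now the end points of the two paths. The reaction energy in electronic energy between the separate, relaxed molecules of the two sides at ωB97M-V/def2-TZVP//B3LYP-D3(BJ)/def2-SVP in the gas phase on the Z-alkene path, 1.5 kcal/mol, and that on the E-alkene path, 1.4 kcal/mol, are about the same.

One more pair, from the level used for the geometries: the barrier in electronic energy above the reactant at its lowest located minimum at B3LYP-D3(BJ)/def2-SVP in the gas phase on the E-alkene path, 28.5 kcal/mol, is higher than that on the Z-alkene path, 25.1 kcal/mol.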